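`FC(F)[C:1]#[N+:7][S-:9].N#CC/[N:5]=[CH:3]/c1ccccc1`

The question is this: when the group on C1 of a nitrile sulfide is changed, how high is the barrier to its addition across an imine, and which other computed quantity goes along with that barrier?

The one position that varies is the group on C1, and four groups are tried there: difluoromethyl, trifluoromethyl, methyl and hydrogen. The difluoromethyl member is drawn in full as `FC(F)[C:1]#[N+:7][S-:9].N#CC/[N:5]=[CH:3]/c1ccccc1>>N#CC[N:5]1[C:1](C(F)F)=[N:7][S:9][C@H:3]1c1ccccc1`. The trifluoromethyl member starts from `FC(F)(F)C#[N+][S-]`, the methyl member from `CC#[N+][S-]` and the hydrogen member from `C#[N+][S-]`, and all four meet the same imine, `N#CC/N=C/c1ccccc1`.

What the four share can be read from the drawing. The nitrile sulfide is a chain of three atoms, C1, N7 and S9, with a positive formal charge on N7 and a negative one on S9. The imine offers the double bond between N5 and C3; N5 carries the cyanomethyl group, and C3 carries the phenyl ring and one hydrogen. Two new bonds form: C1-N5 and S9-C3. No bond breaks in the drawing. C1-N7 is drawn triple in the reactant and double in the product, and N5-C3 drops to a single bond. The product of the difluoromethyl member, `N#CC[N:5]1[C:1](C(F)F)=[N:7][S:9][C@H:3]1c1ccccc1`, holds a five-membered ring. That ring runs from N5 through C1, N7 and S9 to C3 and back to N5, and the product is drawn with a defined stereocentre at C3.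

What differs sits in one place. The varied group is bonded directly to C1, so it stands on a ring atom and on one end of the new bond C1-N5. Counted from the atom that joins C1, N7 lies two bonds away and S9 three. The imine is identical in all four members.

As drawn, the members fall into three groups. Difluoromethyl and trifluoromethyl both put a carbon bearing fluorine on C1: difluoromethyl with two fluorine atoms and one hydrogen, trifluoromethyl with three fluorine atoms. Methyl puts on C1 a carbon that bears three hydrogens. The hydrogen member puts no carbon there at all, and C1 carries the hydrogen itself.

Three questions stand open. How high is each barrier? How far apart are the reacting atoms at the transition state? Does the reaction energy, a distance or a charge change from member to member along with the barrier?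

Start with the barriers. The level is ωB97M-V/def2-TZVP//B3LYP-D3(BJ)/def2-SVP in the gas phase and the energies are given in electronic energy, unless something else is named; a barrier is counted from the separated molecules. Across the series, in rising order of the barrier in electronic energy above the separated molecules at ωB97M-V/def2-TZVP//B3LYP-D3(BJ)/def2-SVP in the gas phase: the difluoromethyl member, -0.8 kcal/mol; the trifluoromethyl member, 0.7 kcal/mol, and the methyl member, 1.3 kcal/mol, about the same; the hydrogen member, 2.4 kcal/mol. The four members span a range of 3.2 kcal/mol between the lowest and the highest value of the barrier in electronic energy above the separated molecules at ωB97M-V/def2-TZVP//B3LYP-D3(BJ)/def2-SVP in the gas phase in the series. Beside it stands a range of 4.4 kcal/mol between the lowest and the highest value of the barrier in electronic energy above the separated molecules at B3LYP-D3(BJ)/def2-SVP in the gas phase in the series.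

Next comes the geometry of the saddle point. By bond order is meant the Wiberg bond order in the IAO basis, by charge the IAO charge, at B3LYP-D3(BJ)/def2-SVP. The transition state is early in all four members.

Take the contact between C1 and N5, at the carbon end of the nitrile sulfide. The optimised structures have C1-N5 at 2.03 Å at the transition state of the difluoromethyl member and C1-N5 at 2.04 Å at the transition state of the trifluoromethyl member. The remaining pair has C1-N5 at 2.00 Å at the transition state of the methyl member and C1-N5 at 2.03 Å at the transition state of the hydrogen member.

Then comes the contact at the sulfur end, between S9 and C3. In rising order of the length of S9-C3 at the transition state: the methyl member, 2.76 Å; the hydrogen member, 2.89 Å; the difluoromethyl member, 2.94 Å; the trifluoromethyl member, 3.02 Å. Does the S9-C3 distance at the transition state go along with the barrier? Among the four members, in three of the five pairs that differ in both, the lower barrier in electronic energy above the separated molecules at ωB97M-V/def2-TZVP//B3LYP-D3(BJ)/def2-SVP in the gas phase goes with the longer S9-C3 distance at the transition state, in the other two with the shorter: the two do not go one way together.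

Now the reaction energies. Each member closes the same kind of ring with the same imine, and the members part only in the group on C1. In rising order of the reaction energy in electronic energy between the separate, relaxed molecules of the two sides at ωB97M-V/def2-TZVP//B3LYP-D3(BJ)/def2-SVP in the gas phase: the trifluoromethyl member, -54.4 kcal/mol; the difluoromethyl member, -52.6 kcal/mol; the hydrogen member, -46.1 kcal/mol; the methyl member, -44.2 kcal/mol. Does the reaction energy go along with the barrier? Among the four members, in three of the five pairs that differ in both, the lower barrier in electronic energy above the separated molecules at ωB97M-V/def2-TZVP//B3LYP-D3(BJ)/def2-SVP in the gas phase goes with the lower reaction energy between the separate, relaxed molecules of the two sides, in the other two with the higher: the two do not go one way together.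

Now the charges at the transition state, atom by atom. At N5, the imine nitrogen that meets C1, the structures carry a charge of -0.24 e on N5 at the transition state of the difluoromethyl member and a charge of -0.24 e on N5 at the transition state of the trifluoromethyl member. The other two carry a charge of -0.26 e on N5 at the transition state of the methyl member and a charge of -0.25 e on N5 at the transition state of the hydrogen member. At the sulfur end of the chain, in rising order of the charge on S9 at the transition state: the methyl member, -0.08 e, and the hydrogen member, -0.07 e, and the difluoromethyl member, -0.06 e, about the same; the trifluoromethyl member, -0.02 e.

There remains C1, the atom that carries the varied group. In rising order of the charge on C1 at the transition state: the hydrogen member, 0.00 e; the trifluoromethyl member, 0.07 e; the difluoromethyl member, 0.10 e; the methyl member, 0.18 e. Does the charge on C1 at the transition state go along with the barrier? Among the four members, in four of the five pairs that differ in both, the lower barrier in electronic energy above the separated molecules at ωB97M-V/def2-TZVP//B3LYP-D3(BJ)/def2-SVP in the gas phase goes with the more positive charge on C1 at the transition state, in the other one with the less positive.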